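`C[c:11]1[n:9][n:3][cH:10][n:5][n:2]1.CCOC(=O)/[CH:4]=[CH:1]/C`

I start with what sits on the reacting atoms. C11 carries a methyl group and stands between N9 and N2. C10 carries a hydrogen and stands between N3 and N5. C4 carries the ester group. C1 carries a methyl group. C4 and C1 share the double bond of the alkene.

Here is the step as drawn: `C[c:11]1[n:9][n:3][cH:10][n:5][n:2]1.CCOC(=O)/[CH:4]=[CH:1]/C>>CCOC(=O)[C@H:4]1[C@@:11]2(C)[N:9]=[N:3][C@H:10]([N:5]=[N:2]2)[C@@H:1]1C`. As drawn, from left to right, this step is a Diels-Alder reaction of an azine with an alkene.

I read the changes off the drawing. Two bonds form: C11-C4 and C10-C1. C4-C1 drops to a single bond. N2-N5 rises to a double bond. N9-N3 rises to a double bond. C11-N2, C11-N9, N5-C10 and N3-C10 drop to single bonds. I commit to that list.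

What should happen along the way? The forecaster reasoned that the ring would act as the acceptor and that the alkene would have to donate. It reasoned that the ester group would weaken that donation. It thought the methyl group on C1 would push some density back. The forecaster argued that this mismatch and the lost stabilisation of the ring should raise the barrier. It reasoned, mistakenly, that C1 would hold the larger share of the donating orbital, which in this alkene is larger on C4. From that mistaken premise it thought C4 would be the less nucleophilic end, though that end is really C1, the electrophilic carbon β to the ester. The forecaster expected C10-C1 to form ahead of C11-C4. It reasoned that no stabilised intermediate would be plausible, so both bonds should form in one continuous motion. It judged that the transition state should be central.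

Now I walk the path. Here the level is B3LYP-D3(BJ)/def2-SVP in the gas phase, energies are told in electronic energy and a barrier is measured from the complex of the two partners, save where something else is named. Charges are IAO charges and bond orders are Wiberg bond orders in the IAO basis.

I watch C11-C4 and C10-C1. At 50% of the stretch of the path in which the bonds change, the electronic energy at B3LYP-D3(BJ)/def2-SVP in the gas phase is 19.6 kcal/mol above the complex of the two partners, with C11-C4 at 2.23 Å (bond order 0.31), C10-C1 at 2.09 Å (0.37).

Where does the transition state lie? 55% of the stretch of the path in which the bonds change lies before the transition state. The blind forecast that the transition state would be central holds: judged by how far the bond changes have come at the transition state, 43% on average (under 40% early, over 60% late), the transition state is central; the per cent of the stretch says where it lies on the way, which is another measure.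

Now the height of the summit. The calculation finds a 21.5 kcal/mol barrier above the complex of the two partners, in electronic energy at ωB97M-V/def2-TZVP//B3LYP-D3(BJ)/def2-SVP in the gas phase. Beside it stands a 19.9 kcal/mol barrier above the complex of the two partners, in electronic energy at B3LYP-D3(BJ)/def2-SVP in the gas phase. On the height, the blind forecast of 22.0 kcal/mol for the barrier in electronic energy above the complex of the two partners at B3LYP-D3(BJ)/def2-SVP in the gas phase was 2.1 kcal/mol too high.

Do the two new bonds change together or one after the other? C11-C4 is half changed at 63% of the stretch of the path in which the bonds change, and C10-C1 is half changed at 57% of that stretch. Concerning the sequence, the blind forecast that C10-C1 would change before C11-C4 along the path has the numbers leaning in its favour: they put C10-C1 ahead, though not by enough on every measure for a firm call. The forecast that the path would run in one stage holds: along the path the bonds change in one stage.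

I go on and check C11-C4 and C10-C1 once more. At 100% of the stretch of the path in which the bonds change, the electronic energy at B3LYP-D3(BJ)/def2-SVP in the gas phase is 2.1 kcal/mol below the complex of the two partners, with C11-C4 at 1.71 Å (bond order 0.84), C10-C1 at 1.60 Å (0.90).

The path goes on beyond the point at 100% of that stretch: the energy there is still 5.3 kcal/mol above the minimum at the product end of the path. I end with a -7.4 kcal/mol reaction energy between the minima at the two ends of the path, in electronic energy at B3LYP-D3(BJ)/def2-SVP in the gas phase. For steps of this kind the more reliable ωB97M-V/def2-TZVP puts the reaction energy about 6 kcal/mol lower than B3LYP-D3(BJ)/def2-SVP does, which would make it about -13 kcal/mol for this step.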